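The first thought on seeing `Clc1ccc([N:7]=[N+:2]=[N-:8])cc1.COC[C:6]#[CH:1]>>COC[c:6]1[n:7](-c2ccc(Cl)cc2)[n:2][n:8][cH:1]1` is that a five-membered ring closes. As drawn, from left to right, this step is a 1,3-dipolar cycloaddition of an azide to an alkyne. Partner A is `[N-:8]=[N+:2]=[N:7]c1ccc(Cl)cc1`, which bears N2, N7 and N8, and partner B is `[CH:1]#[C:6]COC`, which bears C1 and C6.

In the drawing, N7 carries the chlorophenyl ring, N8 is the terminal nitrogen of the azide chain, and N2 stands between them. C6 carries the methoxymethyl group and C1 carries the hydrogen. Two bonds form, N7-C6 and N8-C1. N2 stays in the ring between N7 and N8, and the alkyne carbons C6 and C1 become adjacent ring atoms. The chlorophenyl and methoxymethyl groups end up on neighbouring atoms of the product ring.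

From these structures alone, the barrier would be expected to be that of unactivated partners. The methoxymethyl group should offer only weak inductive withdrawal, and the chlorophenyl group should tune the azide only mildly. The forecaster concluded that a barrier counted from the complex of the two partners would sit in the range usual for such a pair.

Both forming bonds should still be long at the transition state, with the triple bond only partly bent. The forecaster reasoned that pressure between the two neighbouring groups would hold N7-C6 back and leave it the longer distance. N8-C1 should be the shorter distance, since it would link the two unhindered ends. Bond formation should have clearly begun at that point and should remain incomplete. The forecaster concluded that the transition state would be central.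

Turning to the calculation, the optimised structure has N7-C6 measuring 2.26 Å at the transition state. The forecast of 2.32 Å for N7-C6 turned out 0.06 Å too long, which counts as a hit. The second forming bond comes in with N8-C1 measuring 2.09 Å. The forecast of 2.15 Å for N8-C1 turned out 0.06 Å too long, which counts as a hit. The path ends with N7-C6 measuring 1.37 Å at the product end of the path and N8-C1 measuring 1.36 Å.

For the energies that come next, energies are given in enthalpy at ωB97M-V/def2-TZVP//B3LYP-D3(BJ)/def2-SVP in the gas phase and a barrier is counted from the complex of the two partners, unless something else is named. Reaching the saddle-point geometry has its price, and the calculation finds 18.7 kcal/mol of electronic energy to distort partner A into its transition-state shape at B3LYP-D3(BJ)/def2-SVP in the gas phase. Next to it stands 8.4 kcal/mol of electronic energy to distort partner B into its transition-state shape at B3LYP-D3(BJ)/def2-SVP in the gas phase. Against these comes an electronic interaction energy of -17.2 kcal/mol between the two distorted partners at the transition state at B3LYP-D3(BJ)/def2-SVP in the gas phase. Across the whole step, the computed profile has a -65.4 kcal/mol reaction energy between the minima at the two ends of the path, in enthalpy at ωB97M-V/def2-TZVP//B3LYP-D3(BJ)/def2-SVP in the gas phase. Counted from the separated molecules, the path shows a barrier that comes to 10.0 kcal/mol above the separated molecules, in electronic energy at B3LYP-D3(BJ)/def2-SVP in the gas phase. Enthalpy from the complex then gives a barrier that comes to 22.3 kcal/mol above the complex of the two partners, in enthalpy at ωB97M-V/def2-TZVP//B3LYP-D3(BJ)/def2-SVP in the gas phase. The blind forecast of 24.0 kcal/mol for the barrier in enthalpy above the complex of the two partners at ωB97M-V/def2-TZVP//B3LYP-D3(BJ)/def2-SVP in the gas phase turned out 1.7 kcal/mol too high, which counts as a hit.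

How far have the electrons and the bonds moved at the saddle point? For that question, charges are IAO charges and bond orders are Wiberg bond orders in the IAO basis, at B3LYP-D3(BJ)/def2-SVP. Between the partners, partner A has taken up 0.05 e of charge at the transition state, and partner B has given up 0.05 e of charge at the transition state. Atom by atom, the substituted azide end shows N7 with a charge of -0.25 e at the reactant end of the path beside N7 with a charge of -0.18 e at the transition state. At the alkyne, the terminal carbon shows C1 with a charge of -0.23 e at the reactant end of the path beside C1 with a charge of -0.21 e at the transition state. The new links appear as N7-C6 with a bond order of 0.24 and N8-C1 with a bond order of 0.34. Among the bonds already present, the structure has N2-N8 with a bond order of 2.09 and C6-C1 with a bond order of 2.52. N7-C6 has covered 20% of the way to its product bond order, and N8-C1 has covered 25% of the way to its product bond order. The two forming bonds have made 23% of their change in bond order on average. The path has a single stage. On the position of the saddle point along that path, the blind forecast that the transition state would be central does not hold: the transition state is early.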